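`Cl/[C:5]([CH+][CH:2]=[CH2:7])=[CH:8]\Cl`

Take the bonds C7-C8, C7-C2 and C5-C8, the ones that have to change, and find their atoms in `Cl/[C:5]([CH+][CH:2]=[CH2:7])=[CH:8]\Cl>>Cl[C:5]1=C[CH+:2][CH2:7][C@@H:8]1Cl`. The step drawn here, read from left to right, is a 4 pi electrocyclic ring closure of a pentadienyl cation.

What do you have on the left? An open chain of five carbons with a formal positive charge on it. Read it from one end. C7 is a methylene end, and it is double-bonded to C2. C2 bears one hydrogen and is joined to an unlabelled carbon, which bears one hydrogen and the formal positive charge. That carbon is joined to C5. C5 bears a chlorine and is double-bonded to C8, and C8 ends the chain with one hydrogen and the second chlorine. You have two carbon-carbon double bonds, then, one on each side of the cationic carbon.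

Which atoms have to meet? The two ends of the chain, C7 and C8. What sits on them? C7 holds two hydrogens and nothing else, while C8 holds a hydrogen and a chlorine. C7-C8 forms, so a ring closes. Does any bond break outright? None does. C7-C2 drops to a single bond, and C5-C8 drops to a single bond.

And what is new on the right? A five-membered ring of C5, the carbon next to it, C2, C7 and C8. A new double bond joins C5 to that unlabelled ring carbon, and the formal positive charge now stands on C2. C7 is a ring methylene, C8 is a stereocentre with its hydrogen and its chlorine, and C5 bears its chlorine on the new double bond.

Barriers from the reactant at its lowest located minimum, in electronic energy, in the gas phase, on geometries optimised at B3LYP-D3(BJ)/def2-SVP. -1.4 kcal/mol: by so much this step's barrier moves from M06-2X/def2-TZVP, 13.2 kcal/mol, to ωB97M-V/def2-TZVP, 11.8 kcal/mol. Of its class 188 steps are computed alike: for them that move has a median of -1.2 kcal/mol, and eight of ten lie between -1.7 kcal/mol and -0.8 kcal/mol: this step lies inside that span. A next step of this class computed alike: its barrier at M06-2X/def2-TZVP plus the class's median, give or take 0.5 kcal/mol, is what to expect at ωB97M-V/def2-TZVP: it held in eight of ten or more of these steps. For this step the sum is 12.0 kcal/mol and the barrier at ωB97M-V/def2-TZVP 11.8 kcal/mol: 0.2 kcal/mol apart, within the allowance; with nothing added the two barriers lie 1.4 kcal/mol apart; this step is one of the 188 steps counted.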